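`CCC[C@H]1C[C@:3]2(C)[N:9]=[N:1][C@H:2]1[N:4]=[N:6]2`

A methyl group sits on C3, one hydrogen sits on C2, and the ring carbon next to C2 carries a propyl group: `CCC[C@H]1C[C@:3]2(C)[N:9]=[N:1][C@H:2]1[N:4]=[N:6]2>>CCC[C@H]1C[C:3](C)=[N:9][N:1]=[CH:2]1.[N:4]#[N:6]`. The step drawn here, read from left to right, is a retro-Diels-Alder loss of dinitrogen from the bicyclic adduct of an azine and an alkene.

The left side is one bicyclic molecule with C3 and C2 as its bridgeheads. The four partners of C3 are the methyl group, a ring methylene, N9 and N6, and the four partners of C2 are its hydrogen, the propyl-bearing carbon, N1 and N4. Three bridges of two atoms each join the bridgeheads: N9 and N1, joined by a double bond; N4 and N6, also joined by a double bond; and the methylene with the propyl-bearing carbon. The right side is two molecules: dinitrogen, made of N4 and N6, and the six-membered ring `CCC[C@@H]1[CH:2]=[N:1][N:9]=[C:3](C)C1`, whose ring atoms are C3, N9, N1, C2, the propyl-bearing carbon and the methylene. Two bonds break, C3-N6 and N4-C2, and no bond forms between atoms that were apart. N6-N4 rises to a triple bond. C3-N9 rises to a double bond, C2-N1 rises to a double bond, and N1-N9 drops to a single bond.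

The energies are electronic, in the gas phase; a reaction energy is the difference between the separate, relaxed molecules of the two sides; both levels are run on one set of geometries, from B3LYP-D3(BJ)/def2-SVP. At B3LYP-D3(BJ)/def2-SVP this step's reaction energy is -31.8 kcal/mol; at B3LYP-D3(BJ)/def2-TZVP it is -37.1 kcal/mol: a shift of -5.3 kcal/mol. For this class (538 counted steps), the shift has a median of -5.9 kcal/mol, eight of ten from -6.4 kcal/mol to -5.3 kcal/mol; this step is among those counted and lies at the upper end of that span. With a further step of this class in hand, its reaction energy at B3LYP-D3(BJ)/def2-SVP less 5.9 kcal/mol stands for the one at B3LYP-D3(BJ)/def2-TZVP, usually to within 0.6 kcal/mol, that span's farthest reach from its median; such a margin covers the move from one level to the other and says nothing of the error left at the second. Applied to this step, the rule turns -31.8 kcal/mol into -37.7 kcal/mol (less 5.9 kcal/mol), where B3LYP-D3(BJ)/def2-TZVP gives -37.1 kcal/mol, 0.6 kcal/mol away, inside the margin.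

How often such an estimate holds was counted on some computed cases of the class; for further cases it may hold less often.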